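The forecaster thought first of a dipole-like fragment adding over an unactivated alkane carbon-hydrogen bond. Writing the structures down for myself: the reactants are ethane, `C[CH3:1]`, and `[H]/N=[C-:5]/[NH+]=[N:2]\C`, which carries a formal negative charge on C5 and a formal positive charge on the neighbouring nitrogen. The product is one molecule, `[H]/N=[C:5](/N[NH:2]C)[CH2:1]C`, drawn without formal charges. Between the two pictures C1-C5 forms, N2-H1 forms and C1-H1 breaks. At the transition state the reacting atoms make a ring of five atoms.

Now the reasoning behind the guesses. The forecaster reasoned that a product without charge separation should make the step strongly favourable in energy. It thought that breaking a bond of an alkane would nevertheless be hard, since ethane would offer no pi system and no polarising group to help. The forecaster judged the dipole to be only partly stabilised, so that C5 should keep carbene-like reactivity. From that it expected a barrier of middling height. For the geometry, the forecaster pictured H1 appreciably shifted from C1 toward N2, and it expected C1-H1 to be clearly stretched from its normal length. The ethyl carbon was expected to sit a long distance from C5, with the carbon-carbon bond still unformed. The forecaster concluded that the transition state should lie on the early side, reasoning from the favourable energy change and the long carbon-carbon distance.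

Bond orders (Wiberg, IAO basis) and IAO charges are ours, at B3LYP-D3(BJ)/def2-SVP on the geometries of the RGD1 data set. The saddle point and the energies are that set's own: electronic energies at B3LYP-D3/TZVP in the gas phase, each side as the set optimised it, each molecule on its own. The set assigned the saddle point to this reaction with a trained classifier, and it reports no path followed from it at a DFT level.

Geometry comes before energies in these notes. For the new carbon-carbon contact the optimised saddle point has C1-C5 at 2.39 Å at the transition state. On that distance: the forecast of 2.45 Å for C1-C5 came out 0.06 Å too long, which counts as a hit. The breaking bond to hydrogen comes next, and the same structure shows C1-H1 at 1.31 Å. The forecast of 1.38 Å for C1-H1 came out 0.07 Å too long, which counts as a hit. The other side of the hydrogen is N2-H1 at 1.37 Å, which I note for completeness.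

The bond orders describe the same picture in another currency. The analysis assigns a bond order of 0.55 for C1-H1, and the bond order of N2-H1 at the transition state, 0.39, is larger than that of C1-C5, 0.27. Expressed as shares of each bond's change: C1-C5 has made 28% of its change in bond order at the transition state, N2-H1 has made 42% of its change in bond order, and C1-H1 has made 43% of its change in bond order. One figure to remember for the whole ring: on average the three forming and breaking bonds stand at 38% of their change in bond order. As to where the saddle point stands between the two sides, the blind forecast that the transition state would be early holds: this is an early transition state.

Then the energies. The step has a reaction energy that comes to -61.3 kcal/mol. The way back faces a reverse barrier above the product that comes to 88.0 kcal/mol. In the forward direction the calculation finds a barrier of 26.6 kcal/mol above the separate reactants. For my calibration on the height, the blind forecast of 33.0 kcal/mol for the barrier came out 6.4 kcal/mol too high.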